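`c1cc(Cl)cc(c1)N1CCN(C(=[O:4])[c:2]2oc(CC)[n:6][c:9]2-[c:7]2[c:5](ccc[cH:1]2)[F:3])CC1`
`[cH:17]1ccc[c:12]([F:18])[c:16]1-[n:19]1[c:15](-[c:10]2[cH:13]cccc2)c(c([n:14]1)C(NCc1c(cccc1)OCC(F)(F)F)=O)C(F)F`

The part that moves is a single bond joining rings: C7-C9 in `c1cc(Cl)cc(c1)N1CCN(C(=[O:4])[c:2]2oc(CC)[n:6][c:9]2-[c:7]2[c:5](ccc[cH:1]2)[F:3])CC1` (case A) and N19-C16 in `[cH:17]1ccc[c:12]([F:18])[c:16]1-[n:19]1[c:15](-[c:10]2[cH:13]cccc2)c(c([n:14]1)C(NCc1c(cccc1)OCC(F)(F)F)=O)C(F)F` (case B). Which of them costs more to turn? In each the step is a biaryl-type turn through the plane. Start with the drawings, before any energy enters. Each molecule carries a fluorophenyl ring on an azole ring, an oxazole in case A and a pyrazole in case B. The axis differs at its azole end: it leaves a ring carbon in case A and a ring nitrogen in case B. Further out, case A has an ethyl group and a chlorophenyl piperazine, while case B has a difluoromethyl group and a benzyl amide with a trifluoroethoxy group. The source of energies and coordinates is OrbMol v2 (a neural network potential). Now take the atoms that must pass each other. Around C7-C9 of case A, C1 bears a hydrogen, C5 bears a fluorine, N6 is bare and C2 bears an acyl carbon. Of the four atoms beside the axis of case B, N14 is bare, C15 bears an aryl ring, C17 bears a hydrogen and C12 bears a fluorine. Lay the rings into one plane and the edges pair off. In the flat form of case A C5 lines up with N6, and C1 with C2. In the flat form of case B C15 lines up with C17, and N14 with C12. In both, then, the fluorine side faces bare nitrogen and the hydrogen side faces a ring carbon with a substituent. That substituent differs: on C2 it is the carbonyl of an amide built on a piperazine, and on C15 it is a phenyl ring. Follow case A first. The twist about C7-C9 of case A moves from about 35° through 5° at the transition state to about 45°. At the saddle point the torsion C5-C7-C9-C2 of case A comes to -176°. Here F3 sits on C5, H1 sits on C1, and O4 is the carbonyl oxygen on C2's substituent. Where C5 of case A passes N6, F3···N6 closes to 2.64 Å at the transition state. On the edge where C1 of case A faces C2, the closest contact at the transition state is H1···O4 at 2.18 Å. C7-C9 of case A stays at 1.47 Å throughout, and at the saddle point the angle C7-C9-N6 of case A comes to 121°; it is 121° at the start and 122° at the end. The potential approximates ωB97M-V in def2-TZVPD. Now read case B the same way. At the transition state the twist of one ring against the other of case B comes to 0°; it is about 65° at the start and about 65° at the end. The torsion C15-N19-C16-C12 of case B is 180° in the transition state. Note that C10 belongs to the phenyl ring on C15, H17 sits on C17, and F18 sits on C12. At the transition state, where C15 of case B meets C17, C10···H17 is down to 2.26 Å. On the edge where N14 of case B faces C12, the closest contact at the saddle point is N14···F18 at 2.56 Å. N19-C16 of case B moves from 1.42 Å through 1.43 Å in the transition structure to 1.42 Å. Then come the energies. The measure is gas-phase electronic energy, from the starting minimum. One molecule goes through a saddle point 2.4 kcal/mol above the start for case A, and the other makes a climb of 7.6 kcal/mol to the saddle point for case B. One starting conformer of each molecule was followed. End minus start of case A comes to 0.3 kcal/mol, and the two count as level. Each molecule has a single located saddle point here, and others may exist. The end minus the start of case B is 0.0 kcal/mol, too little to call one the lower. From case A to case B the barrier goes up by 5.2 kcal/mol. C15-C10 of case B turns as well on the way. These molecules differ in more than the groups beside the axis.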